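The question: how high is the barrier of the step `CC[N+:8](=[CH2:1])[O-:6].CC(=O)N(C)C[C:7]#[CH:4]>>CC[N:8]1[CH2:1][C:7](CN(C)C(C)=O)=[CH:4][O:6]1`, and what does each level of theory give for it?

In the drawn structures, C1 is a methylene end double-bonded to N8, the positively charged nitrogen, which also bears an ethyl group and O6, the negatively charged oxygen. C4 is the terminal alkyne carbon with its hydrogen. C7, triple-bonded to C4, bears a methylene arm joined to the nitrogen of an amide group. The new bonds are C1-C7 and O6-C4, and the ring that closes holds C1, C7, C4, O6 and N8. C1-N8 drops to a single bond, and C4-C7 drops to a double bond. The step drawn here, read from left to right, is a 1,3-dipolar cycloaddition of a nitrone to an alkyne.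

The forecaster reasoned that the unsubstituted carbon C1 would be highly reactive. It reasoned that the unactivated alkyne would give no strong electronic push. The forecaster thought the methylene arm would insulate the amide group. The forecaster expected the barrier to be raised by the bending of the alkyne carbons in the transition state. The forecaster reasoned that the step would be exothermic, with two new sigma bonds paid for by lost pi bonding. It also expected the ring and its weak nitrogen-oxygen bond to absorb part of that gain.

Turning to the calculation, energies are given in electronic energy at ωB97M-V/def2-TZVP//B3LYP-D3(BJ)/def2-SVP in the gas phase and a barrier is counted from the separated molecules, unless something else is named. The saddle point comes out with a barrier of 11.0 kcal/mol at ωB97M-V/def2-TZVP//B3LYP-D3(BJ)/def2-SVP in the gas phase, in electronic energy, above the separated molecules. The blind forecast of 22.0 kcal/mol for the barrier in electronic energy above the separated molecules at ωB97M-V/def2-TZVP//B3LYP-D3(BJ)/def2-SVP in the gas phase proved 11.0 kcal/mol too high.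

Across the levels, the barrier in electronic energy above the separated molecules in the gas phase, always with the saddle point and the minima on both sides as optimised at B3LYP-D3(BJ)/def2-SVP, comes to 5.2 kcal/mol at B3LYP-D3(BJ)/def2-SVP, 4.6 kcal/mol at B3LYP-D3(BJ)/6-31G(d), 11.9 kcal/mol at M06-2X/def2-TZVP, 4.2 kcal/mol at PBE0-D3(BJ)/def2-SVP and 11.0 kcal/mol at ωB97M-V/def2-TZVP. Set against B3LYP-D3(BJ)/def2-SVP, B3LYP-D3(BJ)/6-31G(d)//B3LYP-D3(BJ)/def2-SVP moves the barrier, counted from the separated molecules, by 0.6 kcal/mol: the two values count as about the same; both barriers are in electronic energy in the gas phase. Next, set against B3LYP-D3(BJ)/def2-SVP, M06-2X/def2-TZVP//B3LYP-D3(BJ)/def2-SVP raises the barrier, counted from the separated molecules, by 6.7 kcal/mol; both barriers are in electronic energy in the gas phase. Finally, set against B3LYP-D3(BJ)/def2-SVP, PBE0-D3(BJ)/def2-SVP//B3LYP-D3(BJ)/def2-SVP moves the barrier, counted from the separated molecules, by 1.0 kcal/mol: the two values count as about the same; both barriers are in electronic energy in the gas phase.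

What remains is where the step leads. As for the energy of the whole step, the blind forecast of -36.0 kcal/mol for the reaction energy in electronic energy between the separate, relaxed molecules of the two sides at ωB97M-V/def2-TZVP//B3LYP-D3(BJ)/def2-SVP in the gas phase proved 15.8 kcal/mol too high. The calculation finds a reaction energy of -51.8 kcal/mol at ωB97M-V/def2-TZVP//B3LYP-D3(BJ)/def2-SVP in the gas phase, in electronic energy, between the separate, relaxed molecules of the two sides. The path shows a reaction energy of -42.9 kcal/mol at ωB97M-V/def2-TZVP//B3LYP-D3(BJ)/def2-SVP in the gas phase, in electronic energy, between the minima at the two ends of the path. The geometry optimisation itself yields a reaction energy of -41.0 kcal/mol at B3LYP-D3(BJ)/def2-SVP in the gas phase, in electronic energy, between the minima at the two ends of the path.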